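`c1csc([C:1]#[N+:9][O-:8])c1.COC[CH:4]=[CH2:5]`

Look first at the five atoms of the ring in which the bonds change: C1, N9, O8, C5 and C4. Here is the reaction as drawn, with those labels on it: `c1csc([C:1]#[N+:9][O-:8])c1.COC[CH:4]=[CH2:5]>>COC[C@H:4]1[C:1](c2cccs2)=[N:9][O:8][CH2:5]1`. As drawn, from left to right, this step is a 1,3-dipolar cycloaddition of a nitrile oxide to an alkene. On the left, `[O-:8][N+:9]#[C:1]c1cccs1` carries the sulfur ring on C1, and C1 is joined by a triple bond to N9, which bears O8. Its partner, `[CH2:5]=[CH:4]COC`, brings the double bond C4-C5, with the methoxymethyl group on C4. What has to happen? C1-C4 forms, O8-C5 forms, and C4-C5 drops to a single bond. In the product, `COC[C@@H:4]1[CH2:5][O:8][N:9]=[C:1]1c1cccs1`, the ring is closed and C1-N9 is drawn as a double bond.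

Now, how high is the barrier on the way there? And when somebody quotes "the barrier" of this one saddle point, which number do they mean? You need a convention to start from: unless something else is named, an energy here is an electronic energy at ωB97M-V/def2-TZVP on geometries from B3LYP-D3(BJ)/def2-SVP in the gas phase and a barrier is counted from the separated molecules. On that footing, the calculation finds a barrier of 13.9 kcal/mol above the separated molecules, in electronic energy at ωB97M-V/def2-TZVP//B3LYP-D3(BJ)/def2-SVP in the gas phase.

Let us stay at the same saddle point and change the kind of energy. With zero-point energy included, you have a barrier of 14.6 kcal/mol above the separated molecules, in electronic energy with zero-point energy at ωB97M-V/def2-TZVP//B3LYP-D3(BJ)/def2-SVP in the gas phase. What is the enthalpy of activation? It is the heat taken up at constant pressure on going from the reactants to the transition state. For this step you get a barrier of 14.2 kcal/mol above the separated molecules, in enthalpy at ωB97M-V/def2-TZVP//B3LYP-D3(BJ)/def2-SVP in the gas phase. What about free energy? Here you meet a barrier of 27.3 kcal/mol above the separated molecules, in free energy (harmonic, 1 atm) at ωB97M-V/def2-TZVP//B3LYP-D3(BJ)/def2-SVP in the gas phase. Change the standard state and the figure becomes a barrier of 25.4 kcal/mol above the separated molecules, in free energy (harmonic, 1 M) at ωB97M-V/def2-TZVP//B3LYP-D3(BJ)/def2-SVP in the gas phase. And if you treat the low modes differently? Then you find a barrier of 28.2 kcal/mol above the separated molecules, in free energy (low modes after Grimme, 1 atm) at ωB97M-V/def2-TZVP//B3LYP-D3(BJ)/def2-SVP in the gas phase. Change the standard state once again and you reach a barrier of 26.3 kcal/mol above the separated molecules, in free energy (low modes after Grimme, 1 M) at ωB97M-V/def2-TZVP//B3LYP-D3(BJ)/def2-SVP in the gas phase.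

Next, keep the kind of energy and the geometries, and vary the method instead. Keeping the structures of the saddle point and of the minima on both sides as B3LYP-D3(BJ)/def2-SVP gave them, the barrier in electronic energy above the separated molecules in the gas phase is 9.4 kcal/mol at B3LYP-D3(BJ)/def2-SVP, 16.8 kcal/mol at B3LYP/6-31G(d), 13.0 kcal/mol at M06-2X/6-31G(d), 14.3 kcal/mol at ωB97X-D/6-311+G(d,p) and 13.9 kcal/mol at ωB97M-V/def2-TZVP. Now compare each of these with the level that produced the geometries. Going from B3LYP-D3(BJ)/def2-SVP to B3LYP/6-31G(d)//B3LYP-D3(BJ)/def2-SVP, in electronic energy in the gas phase, raises the barrier, counted from the separated molecules, by 7.4 kcal/mol. Next, going from B3LYP-D3(BJ)/def2-SVP to M06-2X/6-31G(d)//B3LYP-D3(BJ)/def2-SVP, in electronic energy in the gas phase, raises the barrier, counted from the separated molecules, by 3.6 kcal/mol. And going from B3LYP-D3(BJ)/def2-SVP to ωB97X-D/6-311+G(d,p)//B3LYP-D3(BJ)/def2-SVP, in electronic energy in the gas phase, raises the barrier, counted from the separated molecules, by 4.9 kcal/mol.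

Where does the step lead? The path has a reaction energy of -34.1 kcal/mol between the minima at the two ends of the path, in electronic energy at B3LYP-D3(BJ)/def2-SVP in the gas phase. The calculation also gives a reaction energy of -43.0 kcal/mol between the minima at the two ends of the path, in electronic energy at ωB97M-V/def2-TZVP//B3LYP-D3(BJ)/def2-SVP in the gas phase.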